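Which bonds change in this step, `[CH:1]#[N+:7][S-:6].CC(=O)[C:5]1=[CH:2]CCCC1>>CC(=O)[C@@:5]12CCCC[C@@H:2]1[CH:1]=[N:7][S:6]2`, and how high is its barrier?

Two bonds have to form, C1-C2 and S6-C5. No bond breaks outright, but two bonds change order: C1-N7 drops to a double bond and C2-C5 drops to a single bond.

Start with the three-atom partner. C1 bears one hydrogen and is triply bonded to N7, N7 carries a formal plus charge, and S6, singly bonded to N7, carries a formal minus charge. The other partner is a cyclohexene: a six-membered ring of carbons with one double bond, C2-C5. C5 carries the acetyl group and a ring methylene, while C2 carries a hydrogen and a ring methylene. The acetyl group is drawn the same way on both sides of the arrow, with its carbonyl untouched.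

Now read the labels across the arrow. S6 ends up on the ring carbon that bears the acetyl group, and C1 ends up on the ring carbon that bears the hydrogen. The product as drawn has a five-membered ring of C5, C2, C1, N7 and S6, fused to the six-membered carbon ring along C2-C5. C5 now has no hydrogen: its four neighbours are the acetyl carbon, a ring methylene, C2 and S6. C2 has its hydrogen, a ring methylene, C5 and C1. Both are drawn as stereocentres in the product. C1 keeps its hydrogen, N7 stays singly bonded to S6, and the product is drawn with no formal charge on any atom.

That is the whole change as drawn, and the height of the barrier comes next.

No structure was relaxed in a solvent: each number there rests on single points at the gas-phase geometries and is set against the gas phase; energies are electronic, at B3LYP-D3(BJ)/def2-SVP, the barrier counted from the complex of the two partners; 0.5 kcal/mol or less counts as about the same. For this step the calculation finds a barrier of 14.7 kcal/mol in the gas phase. With the conductor-like model, acetonitrile lowers the barrier by 1.7 kcal/mol; toluene lowers it by 0.9 kcal/mol. With SMD, acetonitrile lowers the barrier by 1.7 kcal/mol; toluene lowers it by 0.4 kcal/mol: the second counts as about the same as in the gas phase. The conductor-like model and SMD lie within 0.5 kcal/mol of each other in the barrier, for each solvent. In the product, S6 is bonded to N7 and C5 within the new ring. By charge is meant the IAO charge. The labelled atoms are the carbon C1, the nitrogen N7 and the sulfur S6 of the three-atom partner, and the ring carbons C2 and C5 of the double bond; C1-C2 and S6-C5 form at them, C1-N7 drops to a double bond and C2-C5 drops to a single bond. Signs aside, the labelled atoms bear about as much charge at the transition state as at the reactant end of the path. Of every 100 steps computed alike whose labelled atoms bear about as much charge, signs aside, at the transition state, acetonitrile in the conductor-like model lowers the barrier in 46, leaves it about the same in 36 and raises it in 18: this step is one of the 46 with the lower barrier; in SMD acetonitrile lowers this step's barrier.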